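What could the forecaster see? It had the structures, the bonds that change, the level and the medium, and it had no number from the calculation. You get the same view of the reaction as drawn: `CC(=O)C1=CC(=O)[CH:1]=[CH:7]C1=O.FC(F)(F)[C:8](=[O:3])[O:10][OH:5]>>CC(=O)C1=CC(=O)[C@@H:1]2[C@H:7](C1=O)[O:5]2.FC(F)(F)[C:8]([OH:3])=[O:10]`. As drawn, from left to right, this step is an epoxidation of an alkene by a peracid (the Prilezhaev reaction). Partner A is `CC(=O)C1=CC(=O)[CH:1]=[CH:7]C1=O`, which bears C1 and C7, and partner B is `[O:3]=[C:8]([O:10][OH:5])C(F)(F)F`, which bears H5, O3, O5, C8 and O10.

Read the drawing with me. Partner A has a six-membered ring with two ring ketones. C1 and C7 are joined by a ring double bond, and each of them sits next to a ring ketone. The acetyl group stands on the other double bond of the ring. In partner B, the trifluoromethyl group stands on C8. C8 also carries O3 and O10, and O10 is joined to O5, which carries H5. Which bonds must change? C1-O5 and C7-O5 form, O5-O10 and O5-H5 break, and H5-O3 forms. The drawn product carries a three-membered ring of two carbons and one oxygen.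

So what did the forecaster make of this? It reasoned that the acetyl group and the ring ketones would drain electron density from the double bond. The forecaster expected partner B to attack as an electrophile, and it reasoned that so poor a donor should push the barrier up. It argued that the trifluoromethyl group would make partner B a strong electrophile and would help O10 to leave. The forecaster concluded that the barrier should land at a figure balancing both effects. It pictured O5 clearly engaged with C7 yet short of a full bond. It pictured H5 in mid-transfer between O5 and O3. The forecaster judged that the poor alkene and the moderately advanced bond formation would place the transition state at the centre of the path.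

Now to the calculation, and to the height of the climb. Unless something else is named, an energy here is an electronic energy with zero-point energy at ωB97M-V/def2-TZVP on geometries from B3LYP-D3(BJ)/def2-SVP in the gas phase and a barrier is counted from the complex of the two partners. On the geometries optimised at B3LYP-D3(BJ)/def2-SVP, the saddle point's and those of the minima on both sides, the barrier in electronic energy with zero-point energy above the complex of the two partners in the gas phase comes to 22.0 kcal/mol at B3LYP-D3(BJ)/def2-SVP, 19.7 kcal/mol at B3LYP-D3(BJ)/def2-TZVP, 35.4 kcal/mol at M06-2X/6-31G(d), 34.9 kcal/mol at M06-2X/def2-TZVP and 30.3 kcal/mol at ωB97M-V/def2-TZVP. The blind forecast of 22.0 kcal/mol for the barrier in electronic energy with zero-point energy above the complex of the two partners at ωB97M-V/def2-TZVP//B3LYP-D3(BJ)/def2-SVP in the gas phase turned out 8.3 kcal/mol too low. And the step as a whole? The calculation finds a -50.6 kcal/mol reaction energy at ωB97M-V/def2-TZVP//B3LYP-D3(BJ)/def2-SVP in the gas phase, in electronic energy with zero-point energy, between the minima at the two ends of the path.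

Turn to the saddle point, where the optimised structure has a single imaginary frequency of 433i cm-1. Bond orders are Wiberg bond orders in the IAO basis and charges are IAO charges, at B3LYP-D3(BJ)/def2-SVP. What has happened to the charge between the partners at this point? Partner A has given up 0.30 e of charge at the transition state, and partner B has taken up 0.30 e of charge at the transition state. What does reaching this structure cost each partner? The electronic distortion energy of partner B at B3LYP-D3(BJ)/def2-SVP in the gas phase, 29.7 kcal/mol, is larger than that of partner A, 1.5 kcal/mol. Set beside that, you have an electronic interaction energy of -17.7 kcal/mol between the two distorted partners at the transition state at B3LYP-D3(BJ)/def2-SVP in the gas phase.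

Start the geometry with the approach of the oxygen to the double bond. C7-O5 at the transition state, 1.99 Å, is shorter than C1-O5, 2.04 Å. The blind forecast of 2.10 Å for C7-O5 at the transition state turned out 0.11 Å too long, which counts as a hit. Where does H5 stand? The computed structure has O5-H5 measuring 1.02 Å and H5-O3 measuring 1.59 Å. The forecast of 1.35 Å for H5-O3 turned out 0.24 Å too short. Then comes O5-O10, with O5-O10 measuring 1.42 Å at the reactant end of the path and O5-O10 measuring 1.87 Å at the transition state.

How far has each bond come? Of the two bonds to the ring carbons, C1-O5 has made 36% of its change in bond order, and C7-O5 has made 38% of its change in bond order. At the two bonds that O5 gives up, O5-O10 has made 50% of its change in bond order, and O5-H5 has made 15% of its change in bond order. For the new bond to the proton, H5-O3 has made 16% of its change in bond order. On average the several forming and breaking bonds stand at 31% of their change in bond order. The blind forecast that the transition state would be central does not hold: this is an early transition state.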